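`N#CC[C@@H:3]([CH3:6])[O:1][CH:5]=[O:2]`

The structures show a secondary carbon, C3, at the centre of the step. It carries the ester oxygen O1, the methyl carbon C6 and a methylene group that bears the cyano group. O1 is joined to the formyl carbon C5, whose carbonyl oxygen is O2, and H6 is one of the three hydrogens on C6. The step as drawn is `N#CC[C@@H:3]([CH3:6])[O:1][CH:5]=[O:2]>>N#CC[CH:3]=[CH2:6].[O:1]=[CH:5][OH:2]`. As drawn, from left to right, this step is an ester pyrolysis (syn elimination of an acid from a carboxylic or carbonic ester). Reading from left to right, H6-O2 forms, while H6-C6 and C3-O1 break. C6-C3 rises to a double bond, O1-C5 rises to a double bond, and C5-O2 drops to a single bond. The reacting atoms form a ring of six atoms at the transition state. The products are a terminal alkene that keeps the cyano group, and formic acid.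

Two questions arise from these structures: how high the saddle point stands, and where the products lie. The forecaster reasoned that two strong single bonds were being broken in one step. It thought that the forming double bond and oxygen-hydrogen bond would repay them only in part. The forecaster expected the products to lie above the reactant in electronic energy, since breaking the carbon-oxygen and carbon-hydrogen bonds should cost more than the new carbon-carbon pi bond and oxygen-hydrogen bond return.

What follows is electronic energy at ωB97M-V/def2-TZVP on geometries from B3LYP-D3(BJ)/def2-SVP in the gas phase wherever nothing else is named, with each barrier counted from the reactant at its lowest located minimum. The calculation arrives at a barrier in electronic energy above the reactant at its lowest located minimum at ωB97M-V/def2-TZVP//B3LYP-D3(BJ)/def2-SVP in the gas phase that comes to 53.3 kcal/mol. The blind forecast of 46.0 kcal/mol for the barrier in electronic energy above the reactant at its lowest located minimum at ωB97M-V/def2-TZVP//B3LYP-D3(BJ)/def2-SVP in the gas phase lies 7.3 kcal/mol under the calculated value.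

That figure is one of several for the same saddle point. The first correction gives a barrier in electronic energy with zero-point energy above the reactant at its lowest located minimum at ωB97M-V/def2-TZVP//B3LYP-D3(BJ)/def2-SVP in the gas phase that comes to 48.7 kcal/mol. Next comes a barrier in enthalpy above the reactant at its lowest located minimum at ωB97M-V/def2-TZVP//B3LYP-D3(BJ)/def2-SVP in the gas phase that comes to 48.7 kcal/mol. The free energy of activation is the difference in free energy between the saddle point and the reactant, the quantity that enters a rate expression. Its plain form stands at a barrier in free energy (harmonic, 1 atm) above the reactant at its lowest located minimum at ωB97M-V/def2-TZVP//B3LYP-D3(BJ)/def2-SVP in the gas phase that comes to 48.5 kcal/mol. A separate handling of the low modes and a change of standard state give a barrier in free energy (low modes after Grimme, 1 M) above the reactant at its lowest located minimum at ωB97M-V/def2-TZVP//B3LYP-D3(BJ)/def2-SVP in the gas phase that comes to 48.6 kcal/mol.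

The level of theory is a separate matter. Keeping the structures of the saddle point and of the minima on both sides as B3LYP-D3(BJ)/def2-SVP gave them, the barrier in electronic energy above the reactant at its lowest located minimum in the gas phase is 48.8 kcal/mol at B3LYP-D3(BJ)/def2-SVP, 51.3 kcal/mol at B3LYP-D3(BJ)/6-31G(d), 48.0 kcal/mol at B3LYP-D3(BJ)/def2-TZVP, 53.1 kcal/mol at ωB97X-D/def2-TZVP and 53.3 kcal/mol at ωB97M-V/def2-TZVP.

Continuum solvent models come last. Going from the gas phase to the SMD (solvation model based on density) continuum model of acetonitrile at B3LYP-D3(BJ)/def2-SVP, in electronic energy, moves the barrier, counted from the reactant at its lowest located minimum, by 0.2 kcal/mol, which counts as about the same. Going from the gas phase to the SMD (solvation model based on density) continuum model of toluene at B3LYP-D3(BJ)/def2-SVP, in electronic energy, moves the barrier, counted from the reactant at its lowest located minimum, by 0.0 kcal/mol, which counts as about the same.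

The step leads on to its products. The step shows a 14.0 kcal/mol reaction energy in electronic energy between the minima at the two ends of the path at ωB97M-V/def2-TZVP//B3LYP-D3(BJ)/def2-SVP in the gas phase. The calculation adds a 20.7 kcal/mol reaction energy in electronic energy between the separate, relaxed molecules of the two sides at ωB97M-V/def2-TZVP//B3LYP-D3(BJ)/def2-SVP in the gas phase. The blind forecast of 14.0 kcal/mol for the reaction energy in electronic energy between the separate, relaxed molecules of the two sides at ωB97M-V/def2-TZVP//B3LYP-D3(BJ)/def2-SVP in the gas phase lies 6.7 kcal/mol under the calculated value.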